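`O=[C:8]=[CH:7]Cl.FC(F)[CH:1]=[O:5]`

What has to be made and broken between C7, C8, C1 and O5 in `O=[C:8]=[CH:7]Cl.FC(F)[CH:1]=[O:5]>>O=[C:8]1[C@H:7](Cl)[C@@H:1](C(F)F)[O:5]1`?

The step drawn here, read from left to right, is a [2+2] cycloaddition of a ketene with a carbonyl compound to a beta-lactone.

Start with the list of bonds. C7-C1 is a new bond, joining the chlorine-bearing carbon of the ketene to the carbonyl carbon of the aldehyde. C8-O5 is the other new bond, joining the central carbon of the ketene to the aldehyde oxygen. Two bonds form, and no bond between these atoms comes apart entirely: C7-C8 drops to a single bond, and C1-O5 drops to a single bond.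

Now take the two molecules as drawn. In the ketene `O=[C:8]=[CH:7]Cl`, C8 stands between two double bonds, one to C7 and one to an oxygen that carries no label. C7 bears one chlorine and one hydrogen, and C8 bears no hydrogen. In the aldehyde `[O:5]=[CH:1]C(F)F`, C1 is doubly bonded to O5 and bears one hydrogen and a difluoromethyl group. The carbon of that group holds two fluorines and a hydrogen, and none of its bonds changes.

The product `O=[C:8]1[O:5][C@H:1](C(F)F)[C@H:7]1Cl` has a new four-membered ring, closed by C7-C1 and C8-O5, with O5 as its one oxygen. C8 is now a ring carbonyl carbon, still doubly bonded to the unlabelled oxygen. C7 keeps its chlorine and hydrogen, C1 keeps its hydrogen and difluoromethyl group, and each of these two carbons is now a stereocentre with its configuration drawn.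

Gas phase, electronic energies, barriers from the separated molecules; the geometries come from B3LYP-D3(BJ)/def2-SVP. At M06-2X/def2-TZVP this step's barrier is 17.3 kcal/mol, at ωB97M-V/def2-TZVP 16.4 kcal/mol: a move by -0.9 kcal/mol. Among the 357 steps of its class computed alike the median move is -0.9 kcal/mol; between -1.3 kcal/mol and 0.0 kcal/mol lie eight of ten: this step lies inside that span. What to allow for on a next step of this class computed alike: 0.9 kcal/mol around the barrier at M06-2X/def2-TZVP with the class's median added, as in eight of ten or more of these steps. Tried on this step: 16.4 kcal/mol expected, 16.4 kcal/mol found at ωB97M-V/def2-TZVP: off by 0.0 kcal/mol, inside the allowance.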